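`CO[C:6]1=[C:3](C)[CH2:7][S:9](=O)(=O)[CH2:2]1`

How high is the climb when this five-membered ring gives up sulfur dioxide, and what does its transition state look like?

The forecaster pictured a five-membered ring that would shed sulfur dioxide. It pictured a double bond between C3 and C6 with C2 and C7 each beside an alkene carbon.

Let us go slowly and read the drawing together. The reactant is `CO[C:6]1=[C:3](C)[CH2:7][S:9](=O)(=O)[CH2:2]1`. Its ring has five atoms. Walking round it you pass C6, C3, C7, S9 and C2. C6 carries the methoxy group, C3 carries a methyl group, and S9 carries two oxygens. S9 is bonded to C7 and C2 and to neither of the alkene carbons. The two substituents sit on C6 and C3, and the carbons that lose sulfur carry only hydrogens. In this step C7-S9 and C2-S9 both break. C7-C3 rises to a double bond, C6-C2 rises to a double bond, and C3-C6 drops to a single bond. That leaves sulfur dioxide and the diene `[CH2:7]=[C:3](C)[C:6](=[CH2:2])OC`, with C7 and C2 as its methylene ends.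

Now back to the forecaster's reasoning on the height. It reasoned that the methoxy group on C6 would act as a donor and would ease the developing allylic, partly diradicaloid system at the transition state. The forecaster expected the barrier to end up slightly trimmed by that group. It expected the methyl group on C3 to have a similar but weaker effect.

The forecaster reasoned that the two halves of the ring would differ, so the two carbon-sulfur bonds should stretch somewhat unevenly. The forecaster expected both of them to start as normal single bonds and to stretch clearly by the transition state. It expected C2-S9 to be the longer of the pair because it assumed, probably wrongly, that charge or spin developing at C2 would be better accommodated next to the methoxy-bearing C6; in fact C6 is the middle carbon of that allyl unit, and the methoxy group is better placed to stabilise positive charge or spin at C7. It expected C7-S9 to lag somewhat. It judged the transition state central because both bonds would be stretched substantially while the fragments would stay clearly bound.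

Take the items one at a time, in the order the questions arise: the bonds to sulfur, then the height, then the look of the transition state.

Begin with the two bonds to sulfur: the calculation has C7-S9 at 1.83 Å at the reactant end of the path and C2-S9 at 1.83 Å. Now move along the path. The optimised structure has C7-S9 at 2.36 Å at the transition state. The forecast of 2.30 Å for C7-S9 came out 0.06 Å too short, which counts as a hit. The other bond comes in with C2-S9 at 2.08 Å. The forecast of 2.45 Å for C2-S9 came out 0.37 Å too long. The guess that C2-S9 would be the longer of the pair, with C7-S9 lagging, did not hold.

Now for the height, which is the first half of your question. One convention comes before any energy: the level is PBE0-D3(BJ)/def2-SVP//B3LYP-D3(BJ)/def2-SVP in the gas phase and the energies are given in electronic energy, unless something else is named; a barrier is counted from the minimum at the reactant end of the path. As for its form, the path runs in one stage. Keeping the structures of the saddle point and of the minima on both sides as B3LYP-D3(BJ)/def2-SVP gave them, the barrier in electronic energy above the minimum at the reactant end of the path in the gas phase is 17.9 kcal/mol at B3LYP-D3(BJ)/def2-SVP, 23.3 kcal/mol at B3LYP-D3(BJ)/def2-TZVP, 26.7 kcal/mol at ωB97X-D/6-311+G(d,p), 26.0 kcal/mol at ωB97X-D/def2-SVP and 24.4 kcal/mol at PBE0-D3(BJ)/def2-SVP. The blind forecast of 33.0 kcal/mol for the barrier in electronic energy above the minimum at the reactant end of the path at PBE0-D3(BJ)/def2-SVP//B3LYP-D3(BJ)/def2-SVP in the gas phase came out 8.6 kcal/mol too high.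

Does a continuum medium move that climb? Going from the gas phase to the SMD (solvation model based on density) continuum model of acetonitrile at B3LYP-D3(BJ)/def2-SVP, in electronic energy, moves the barrier, counted from the reactant at its lowest located minimum, by 0.3 kcal/mol, which counts as about the same. Going from the gas phase to the SMD (solvation model based on density) continuum model of toluene at B3LYP-D3(BJ)/def2-SVP, in electronic energy, moves the barrier, counted from the reactant at its lowest located minimum, by 0.3 kcal/mol, which counts as about the same. The step as a whole comes with a reaction energy in electronic energy between the minima at the two ends of the path at PBE0-D3(BJ)/def2-SVP//B3LYP-D3(BJ)/def2-SVP in the gas phase that comes to 8.7 kcal/mol.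

Your last question is the look of the transition state, and it takes a few steps to answer. The charges are IAO charges and the bond orders are of Wiberg's kind, in the IAO basis, at B3LYP-D3(BJ)/def2-SVP. The two carbon-sulfur bonds stand with C7-S9 with a bond order of 0.33 at the transition state and C2-S9 with a bond order of 0.50. Within the carbon chain, the calculation has C7-C3 with a bond order of 1.37, C6-C2 with a bond order of 1.20 and C3-C6 with a bond order of 1.40. On charges, one comparison sets 1.93 e on S9 at the reactant end of the path beside 1.56 e on S9 at the transition state. A second comparison sets -0.44 e on C7 at the reactant end of the path beside -0.31 e on C7 at the transition state. Now measure the progress of the two bonds to sulfur: C7-S9 has covered 57% of the way to its product bond order, and C2-S9 has covered 36% of the way to its product bond order. On average the two breaking bonds stand at 46% of their change in bond order, with a synchronicity of 0.78 at the transition state. The blind forecast that the transition state would be central holds: the saddle point is central.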